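Look at what hangs on the reacting atoms in `O=[C:5]=[CH:8]F.COC(C[CH:6]=[O:7])OC>>COC(C[C@H:6]1[C@@H:8](F)[C:5](=O)[O:7]1)OC`. The ketene has a fluorine and a hydrogen on C8, and C8 is double-bonded to C5. C5 has two neighbours, C8 and its own oxygen, with a double bond to each. On the aldehyde, C6 carries a hydrogen and a methylene group, and O7 is the carbonyl oxygen on C6. The methylene group leads on to the acetal carbon, which bears two methoxy groups and a hydrogen. The acetal carbon stands two bonds from C6, with the methylene between them.

Now the other side of the arrow. The product is a four-membered lactone: one ring oxygen, three ring carbons, and a carbonyl oxygen outside the ring. It holds every atom of both partners, and each hydrogen stays on its carbon. Two bonds form, C8-C6 and C5-O7. C8-C5 drops to a single bond, and C6-O7 drops to a single bond. C5 ends up with three neighbours: C8, O7 and the oxygen it started with. C8 holds fluorine, hydrogen, C5 and C6, and C6 holds hydrogen, the side chain, O7 and C8. The aldehyde oxygen O7 is now the ring oxygen, and the fluorine stands on the ring carbon beside the lactone carbonyl. C6 and C8 both come out as stereocentres in the drawn product.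

Anyone planning this step wants one thing next: how high is the barrier on the way to this lactone?

No structure was relaxed in a solvent: each number there rests on single points at the gas-phase geometries and is set against the gas phase; energies are electronic, at B3LYP-D3(BJ)/def2-SVP, the barrier counted from the complex of the two partners; 0.5 kcal/mol or less counts as about the same. The calculation finds a barrier of 18.6 kcal/mol in the gas phase for this step. This is the saddle point that links the complex of the ketene and the aldehyde to the lactone. In the conductor-like model acetonitrile lowers the barrier by 1.9 kcal/mol and toluene lowers it by 1.0 kcal/mol. The fluorine stays on C8 on both sides of that saddle point. In SMD acetonitrile lowers the barrier by 2.3 kcal/mol and toluene lowers it by 1.3 kcal/mol. The acetal carbon keeps both methoxy groups on both sides of it as well. Which of the two continuum models is used, the conductor-like one or SMD, moves the barrier by no more than 0.5 kcal/mol for either solvent. Charges are IAO charges. The labelled atoms are C5 and C8 of the ketene and C6 and O7 of the aldehyde as drawn: C8-C6 forms, C5-O7 forms, C8-C5 drops to a single bond and C6-O7 drops to a single bond. Signs aside, the labelled atoms bear 0.14 e less charge at the transition state than at the reactant end of the path. Of every 100 steps computed alike whose labelled atoms bear over 0.10 e less charge, signs aside, at the transition state, acetonitrile in the conductor-like model lowers the barrier in 31, leaves it about the same in 36 and raises it in 33: this step is one of the 31 with the lower barrier; in SMD acetonitrile lowers this step's barrier.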